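In `[CH:7]#[N+:1][O-:9].C[C:2](C)=[N:6]C(F)(F)F>>C[C:2]1(C)[O:9][N:1]=[CH:7][N:6]1C(F)(F)F`, the bonds to be made are C7-N6 and O9-C2. As drawn, from left to right, this step is a 1,3-dipolar cycloaddition of a nitrile oxide to an imine. The nitrile oxide `[CH:7]#[N+:1][O-:9]` is a chain of three heavy atoms: C7 carries a single hydrogen and a triple bond to N1, N1 bears the formal positive charge, and O9, bonded to N1, bears the formal negative charge. The imine `C[C:2](C)=[N:6]C(F)(F)F` has a double bond between C2 and N6; C2 carries two methyl groups, and N6 carries a trifluoromethyl group. C7-N6 joins the carbon end of the chain to the imine nitrogen, and O9-C2 joins the oxygen end to the imine carbon. What remains of C7-N1 is a double bond, and what remains of N6-C2 is a single bond. The product `C[C:2]1(C)[O:9][N:1]=[CH:7][N:6]1C(F)(F)F` is a five-membered ring of C2, O9, N1, C7 and N6, and it bears no formal charges. All barriers rest on electronic energies from B3LYP-D3(BJ)/def2-SVP; every barrier is taken from the separated molecules; no structure was relaxed in a solvent model: each such model acts on the gas-phase geometries as they are. From the gas phase to a conductor-like polarizable continuum model of toluene this step's barrier goes from 8.8 kcal/mol to 10.6 kcal/mol: the change of medium shifts the barrier by +1.8 kcal/mol. Taking the 73 counted steps of the class together, the median shift of the barrier is +1.1 kcal/mol; eight of ten lie between +0.4 kcal/mol and +1.7 kcal/mol; this step is one of the counted; it lies above that span. Where a further step of this class comes in, the barrier in the gas phase plus 1.1 kcal/mol serves as the estimate of the one in the conductor-like model of toluene; the margin that goes with the estimate is 0.7 kcal/mol, the span's greatest distance from the median; that margin is on the change of medium alone; at 0.7 kcal/mol the margin is over half of the median's 1.1 kcal/mol: the rule says which way the barrier shifts rather than how far. Worked through for this step, 8.8 kcal/mol plus 1.1 kcal/mol equals 9.9 kcal/mol; the barrier computed in the conductor-like model of toluene is 10.6 kcal/mol; the gap, 0.7 kcal/mol, lies inside the margin; without the 1.1 kcal/mol of the rule the gap is 1.8 kcal/mol; the margin goes by the span's longer side, so a step past the end that lies nearer the median may still be inside it.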